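Which bonds have to be made and broken in `Fc1c(F)c(F)c([N:7]=[N+:2]=[N-:3])c(F)c1F.C/[CH:8]=[CH:4]/C>>C[C@H:8]1[N:7](c2c(F)c(F)c(F)c(F)c2F)[N:2]=[N:3][C@@H:4]1C`? Two bonds form, N7-C8 and N3-C4, and no bond breaks outright. What gives way instead? C8-C4 drops to a single bond, and so does N7-N2. Now look at what sits where: N7 carries the ring with five fluorine atoms, C8 and C4 each carry a methyl group, and N3 stands at the end of the chain of three nitrogen atoms. In the product, N7, N2, N3, C4 and C8 make up a ring of five atoms. The step drawn here, read from left to right, is a 1,3-dipolar cycloaddition of an azide to an alkene. At the saddle point, the reacting atoms form a ring of five atoms.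

That saddle point and the minima on both sides were optimised at B3LYP-D3(BJ)/def2-SVP. Every other level you meet here is a single point on those geometries. So what do you want to know? How high is the barrier at each level? What reaction energy does each level give? And how far does each barrier lie from the value at the geometry's own level? For what comes, note the setting, unless another is named: electronic energy, B3LYP-D3(BJ)/def2-SVP, the gas phase, with a barrier measured from the separated molecules.

Begin where the structures were found: the calculation gives a barrier of 10.8 kcal/mol at B3LYP-D3(BJ)/def2-SVP in the gas phase, in electronic energy, above the separated molecules. What do you get when the basis set changes? You get a barrier of 14.5 kcal/mol at B3LYP-D3(BJ)/def2-TZVP//B3LYP-D3(BJ)/def2-SVP in the gas phase, in electronic energy, above the separated molecules. Now change the method and return to the basis set you began with: there you find a barrier of 11.2 kcal/mol at PBE0-D3(BJ)/def2-SVP//B3LYP-D3(BJ)/def2-SVP in the gas phase, in electronic energy, above the separated molecules. Next on your list stands a barrier of 15.9 kcal/mol at M06-2X/6-311+G(d,p)//B3LYP-D3(BJ)/def2-SVP in the gas phase, in electronic energy, above the separated molecules. Beside it you can write a barrier of 15.7 kcal/mol at ωB97X-D/6-311+G(d,p)//B3LYP-D3(BJ)/def2-SVP in the gas phase, in electronic energy, above the separated molecules. The list closes with a barrier of 17.2 kcal/mol at ωB97M-V/def2-TZVP//B3LYP-D3(BJ)/def2-SVP in the gas phase, in electronic energy, above the separated molecules.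

Now the reaction energies, in the same order. You start from a -29.1 kcal/mol reaction energy at B3LYP-D3(BJ)/def2-SVP in the gas phase, in electronic energy, between the separate, relaxed molecules of the two sides. Then come a -23.0 kcal/mol reaction energy at B3LYP-D3(BJ)/def2-TZVP//B3LYP-D3(BJ)/def2-SVP in the gas phase, in electronic energy, between the separate, relaxed molecules of the two sides and a -36.4 kcal/mol reaction energy at PBE0-D3(BJ)/def2-SVP//B3LYP-D3(BJ)/def2-SVP in the gas phase, in electronic energy, between the separate, relaxed molecules of the two sides. After those stand a -34.0 kcal/mol reaction energy at M06-2X/6-311+G(d,p)//B3LYP-D3(BJ)/def2-SVP in the gas phase, in electronic energy, between the separate, relaxed molecules of the two sides and a -34.4 kcal/mol reaction energy at ωB97X-D/6-311+G(d,p)//B3LYP-D3(BJ)/def2-SVP in the gas phase, in electronic energy, between the separate, relaxed molecules of the two sides. You end with a -33.1 kcal/mol reaction energy at ωB97M-V/def2-TZVP//B3LYP-D3(BJ)/def2-SVP in the gas phase, in electronic energy, between the separate, relaxed molecules of the two sides.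

What about the shifts in the barrier? Go through the levels once again. Take the change of basis set to start with: in electronic energy in the gas phase, the change from B3LYP-D3(BJ)/def2-SVP to B3LYP-D3(BJ)/def2-TZVP//B3LYP-D3(BJ)/def2-SVP raises the barrier, counted from the separated molecules, by 3.7 kcal/mol. Next, in electronic energy in the gas phase, the change from B3LYP-D3(BJ)/def2-SVP to PBE0-D3(BJ)/def2-SVP//B3LYP-D3(BJ)/def2-SVP moves the barrier, counted from the separated molecules, by 0.4 kcal/mol: the two values count as about the same. Then, in electronic energy in the gas phase, the change from B3LYP-D3(BJ)/def2-SVP to M06-2X/6-311+G(d,p)//B3LYP-D3(BJ)/def2-SVP raises the barrier, counted from the separated molecules, by 5.1 kcal/mol. Write down the next one as well: in electronic energy in the gas phase, the change from B3LYP-D3(BJ)/def2-SVP to ωB97X-D/6-311+G(d,p)//B3LYP-D3(BJ)/def2-SVP raises the barrier, counted from the separated molecules, by 4.9 kcal/mol. Finally, in electronic energy in the gas phase, the change from B3LYP-D3(BJ)/def2-SVP to ωB97M-V/def2-TZVP//B3LYP-D3(BJ)/def2-SVP raises the barrier, counted from the separated molecules, by 6.4 kcal/mol.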